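In `C[CH:1]=[N+:7]=[N-:6].FC(F)(F)[N:8]=[CH2:5]>>C[C@H:1]1[N:7]=[N:6][N:8](C(F)(F)F)[CH2:5]1` two bonds have to be made, C1-C5 and N6-N8, and two double bonds have to yield, C1-N7 and C5-N8: each drops to a single bond.

The step drawn here, read from left to right, is a 1,3-dipolar cycloaddition of a diazo compound to an imine.

What is the diazo compound as drawn? In `C[CH:1]=[N+:7]=[N-:6]` a chain of three atoms runs C1, N7, N6. C1 carries a methyl group and one hydrogen and is double-bonded to N7. N7 stands in the middle of the chain with a formal positive charge, and N6 stands at its end with a formal negative charge.

What is the imine as drawn? In `[CH2:5]=[N:8]C(F)(F)F` C5 is a methylene end with two hydrogens, double-bonded to N8, and N8 carries the trifluoromethyl group.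

Which atoms of the two molecules meet? The two ends of the chain take up the two atoms of the imine double bond. The new carbon-carbon bond links the carbon bearing the methyl group to the methylene end. The new nitrogen-nitrogen bond links the end of the diazo chain to the nitrogen bearing the trifluoromethyl group. N7 receives no new bond.

What of the link between N7 and N6? It is drawn as a double bond in the diazo compound and as a double bond in the product.

What do the reacting atoms form at the saddle point? C1, N7, N6, N8 and C5 form a ring of five atoms there.

What is new in the product? `C[C@@H:1]1[CH2:5][N:8](C(F)(F)F)[N:6]=[N:7]1` is a ring with five members and carries no formal charges. C1 now bears the methyl group, one hydrogen, N7 and C5, and is a stereocentre as drawn. N8 bears N6, C5 and the trifluoromethyl group, all through single bonds.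

In this class two molecules meet at the saddle point; level, geometries and harmonic frequencies: B3LYP-D3(BJ)/def2-SVP, gas phase; both barriers count from the separated molecules.

Added here is the change in zero-point energy, the energy that a molecule's vibrations keep even at absolute zero.

A correction of +1.7 kcal/mol leads from 2.9 kcal/mol in electronic energy to 4.6 kcal/mol with zero-point energy.

Four in five of 54 counted reactions of the class show a correction from +1.2 kcal/mol to +2.1 kcal/mol, median +1.7 kcal/mol.

What to try on a further reaction of the class: add 1.7 kcal/mol, allow a margin of 0.5 kcal/mol; at least four cases in five stayed inside that.

2.9 kcal/mol plus 1.7 kcal/mol makes 4.6 kcal/mol; computed: 4.6 kcal/mol; the gap, 0.0 kcal/mol, lies inside the margin.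

How often such an estimate holds was counted on some computed cases of the class; for further cases it may hold less often.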